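A: Each molecule keeps every bond through the step, and its start and end are drawn alike. The first is `C[O:3][c:5]1[c:1]([cH:6]c(OC)cc1)-[c:4]1[n:2]2c(cc(nc2C)C)n[n:7]1`, compound P, and the second is `[cH:11]1[c:13]2[c:12](-[c:10]3[c:15](cc(c([cH:14]3)Cl)OC)OC)[n:8]oc2cc(c1)OC`, compound Q.

B: The step, each time, is the passage of two joined aromatic rings through a common plane. In compound P the bond C1-C4 joins a benzene ring to the five-membered ring of a fused pair, and in compound Q the bond C12-C10 does the same. That common frame is what the two drawings share at the moving part.

A: Where do the numbers come from?

B: The neural network potential OrbMol v2 produced both geometries and energies. Both molecules went through the same treatment.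

A: Which atoms flank each axis?

B: Next to the axis of compound P, N2 belongs to a fused ring, N7 is bare, C5 bears a methoxy group and C6 bears a hydrogen. Next to the axis of compound Q, C15 bears a methoxy group, C14 bears a hydrogen, C13 belongs to a fused ring and N8 is bare. There the drawings part ways: one axis has a ring nitrogen at the fusion, the other a ring carbon.

A: And beyond those atoms?

B: The carbon beside N2 carries a methyl group, whereas the carbon beside C13 carries H11. These molecules differ in more than the groups next to the axis. The fused pair of compound P holds N2, N7 and further ring nitrogens, with a second methyl group on its six-membered ring. The fused pair of compound Q has a ring oxygen bonded to N8 and a benzene ring with a methoxy group, and the ring across the axis has a chlorine on the carbon beside C14.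

A: Which atoms meet during the passage?

B: Going through the plane brings C5 of compound P past N7 and C6 past N2. Going through the plane brings C13 of compound Q past C14 and N8 past C15. On one edge of compound P, the methyl group beside N2 meets the hydrogen on C6. Where C5 of compound P passes N7, the nearest approach is O3···N7 at 2.54 Å. On one edge of compound Q, the methoxy group on C15 meets N8. On the edge where C13 of compound Q faces C14, the closest contact at the transition state is H11···H14 at 1.85 Å.

A: What do the angles read along the way?

B: The twist of one ring against the other of compound P reads 12° at the saddle point, against about 65° in the form it leaves and about 65° in the form it reaches. In the form it leaves the twist about C12-C10 of compound Q is about 50°, at the transition state 0°, in the form it reaches about 50°.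

A: Which energies and forces were learned?

B: The potential stands in for ωB97M-V in def2-TZVPD.

A: Then on to the energies. Barriers count from the starting minimum, in gas-phase electronic energy.

B: The calculation finds a barrier of 20.4 kcal/mol for compound P and a climb of 3.0 kcal/mol to the saddle point for compound Q. One starting conformer of each molecule was followed. The end minus the start of compound P comes to 0.0 kcal/mol, and the two count as level. The end minus the start of compound Q is 0.0 kcal/mol, too little to call one the lower. Each molecule has one located saddle point here, and more may exist.

A: Which molecule has the higher barrier?

B: Compound P has the higher barrier, 17.4 kcal/mol above that of compound Q.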